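Let us begin with what the forecaster could see, and what not. It had the two drawn structures, the list of bonds that change, the method and the medium. It had no length, no bond order and no energy. You have the same structures before you: the reactant `C/[C:1]([C:4](=O)[C:5](N)=O)=[CH:9]\O` and the product `C[C@:1]1([C:5](N)=O)[C:4](=O)[C@@H:9]1O`.

What can you read off them? In the reactant, C1 carries a methyl group and is drawn with a double bond to C9, which bears a hydroxyl group. C1 is also bonded to the ketone carbon C4, and C4 to the amide carbon C5. In the product, C1, C4 and C9 make a three-membered ring. For that, C4-C9 forms. The amide group changes its place: C4-C5 breaks and C5-C1 forms. C1-C9 drops to a single bond. The reacting atoms C1, C4, C5 and C9 form a ring of four atoms at the transition state.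

How did the forecaster get from there to its guesses? The forecaster reasoned that a small ring made from a conjugated chain should cost energy. It reasoned that an uncatalysed shift of an acyl group would demand distortion of the carbon framework before the partners are exchanged. The forecaster thought that the cost of the ring would be felt in part at the saddle point, so it expected a high barrier. It expected a late transition state, with the ring largely closed and the amide carbon bridging C4 and C1. The forecaster pictured the migrating group as still leaning toward its origin, so it expected C5-C1 to be somewhat longer than the stretched C4-C5.

Bond orders (Wiberg, IAO basis) and IAO charges are ours, at B3LYP-D3(BJ)/def2-SVP on the geometries of the RGD1 data set. The saddle point and the energies are that set's own: electronic energies at B3LYP-D3/TZVP in the gas phase, each side as the set optimised it. The set assigned the saddle point to this reaction with a trained classifier, and it reports no path followed from it at a DFT level.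

Where do the three bonds stand at the saddle point? The calculation gives 1.68 Å for C4-C9 and 2.30 Å for C5-C1 and 2.05 Å for C4-C5 at the transition state. On how far each has changed, C4-C9 has made 68% of its change in bond order, and C4-C5 has made 66% of its change in bond order. For the migrating carbon's new bond, C5-C1 has made 26% of its change in bond order. For the three as a group, the three forming and breaking bonds have made 54% of their change in bond order on average. The old double bond appears as C1-C9 with a bond order of 1.07.

How high is the saddle point? The calculation gives a barrier above the reactant that comes to 91.0 kcal/mol. For the two sides it gives a reaction energy that comes to 36.6 kcal/mol. The way back has a reverse barrier of 54.4 kcal/mol above the product.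

Now the verdicts, one item after another. On the breaking bond: the blind forecast of 1.95 Å for C4-C5 at the transition state is 0.10 Å shorter than the calculated value and counts as a hit. On the amide carbon's new bond: the forecast of 2.05 Å for C5-C1 is 0.25 Å shorter than the calculated value. On the position of the saddle point: the blind forecast that the transition state would be late does not hold: this is a central transition state. On the height: the blind forecast of 45.0 kcal/mol for the barrier lies 46.0 kcal/mol under the calculated value.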